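What sits on and next to the reacting atoms of `Fc1ccc([C:6]#[N+:7][O-:5])cc1.C/[CH:2]=[CH:1]/C(F)(F)F>>C[C@@H:2]1[C:6](c2ccc(F)cc2)=[N:7][O:5][C@H:1]1C(F)(F)F`?

The step drawn here, read from left to right, is a 1,3-dipolar cycloaddition of a nitrile oxide to an alkene.

On the left stands the nitrile oxide. Its carbon C6 carries a para-fluorophenyl group and no hydrogen. C6 is triply bonded to N7, and N7 is singly bonded to O5; N7 bears a formal plus charge and O5 a formal minus charge.

What does the alkene bring? Its carbons C1 and C2 are joined by a double bond, with the methyl and trifluoromethyl groups drawn trans across it. C1 bears the trifluoromethyl group and one hydrogen, and C2 bears the methyl group and one hydrogen.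

Which bonds are new on the product side? There are two. C6-C2 forms between the aryl-bearing carbon of the nitrile oxide and the methyl-bearing carbon of the alkene. O5-C1 forms between the oxygen of the nitrile oxide and the carbon with the trifluoromethyl group.

Which bonds are gone? No bond between two atoms is gone. C2-C1 drops to a single bond, and C6-N7, triple on the left, is drawn double on the right.

What is the product? Two molecules have become one neutral molecule with a five-membered ring, in which C2, C6, N7, O5 and C1 follow one another and C1 closes back onto C2. The formal charges of the left side have no counterpart in it. The ring carbons C1 and C2 each have four different substituents, and each is drawn with a defined configuration.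

The comparison is of electronic energies in the gas phase; reaction energies are differences between the separate, relaxed molecules of the two sides; both levels are run on one set of geometries, from B3LYP-D3(BJ)/def2-SVP.

The reaction energy of this step is -42.3 kcal/mol at B3LYP-D3(BJ)/def2-SVP, -48.9 kcal/mol at ωB97M-V/def2-TZVP: the reaction energy shifts by -6.6 kcal/mol.

In this class, with 1,539 steps counted, the median shift is -7.2 kcal/mol, with eight of ten between -9.6 kcal/mol and -5.8 kcal/mol; this step is among those counted and lies inside that span.

For a further step in this class, take 7.2 kcal/mol off its reaction energy at B3LYP-D3(BJ)/def2-SVP to estimate the one at ωB97M-V/def2-TZVP, usually to within 2.4 kcal/mol, as far as that span reaches from the median; the margin tells how well the one level can stand in for the other in this class, not how accurate either is.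

This step by the rule: -42.3 kcal/mol less 7.2 kcal/mol comes to -49.5 kcal/mol, against -48.9 kcal/mol at ωB97M-V/def2-TZVP, a gap of 0.6 kcal/mol, inside the margin.

How often such an estimate holds was counted on some computed cases of the class; for further cases it may hold less often.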